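`CS(=O)(=O)[N:5]=[N+:3]=[N-:1].COC[C:9](C)=[CH2:8]`

Begin with a ring of five atoms: N5, N3, N1, C8 and C9 are where the bonds change in the step `CS(=O)(=O)[N:5]=[N+:3]=[N-:1].COC[C:9](C)=[CH2:8]>>COC[C@:9]1(C)[N:5](S(C)(=O)=O)[N:3]=[N:1][CH2:8]1`. What can be read from the drawing alone? N5 carries the sulfonyl group and stands at one end of the azide chain, with N1 at the other end. C9 carries a methyl group and a methoxymethyl group, and C8 is the methylene end of the alkene. Two bonds form, N5-C9 and N1-C8. C9-C8 drops to a single bond, and N5-N3 does the same.

The step drawn here, read from left to right, is a 1,3-dipolar cycloaddition of an azide to an alkene.

What has to be known before anyone quotes a barrier for this step? How high is the saddle point, and counted from where? Does the answer survive a change of level, or of medium? Any number needs its terms stated: the setting, unless another is named: electronic energy, ωB97M-V/def2-TZVP//B3LYP-D3(BJ)/def2-SVP, the gas phase, with a barrier measured from the separated molecules.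

On those terms, the calculation gives a barrier of 15.6 kcal/mol above the separated molecules, in electronic energy at ωB97M-V/def2-TZVP//B3LYP-D3(BJ)/def2-SVP in the gas phase. Can one number stand for this saddle point? The two partners also meet in a complex, and that minimum at the reactant end of the path is a starting point of its own. That zero brings a barrier of 23.7 kcal/mol above the complex of the two partners, in electronic energy at ωB97M-V/def2-TZVP//B3LYP-D3(BJ)/def2-SVP in the gas phase. How far apart do the two zeros lie at the level of the geometries? Counted from the complex of the two partners the barrier in electronic energy at B3LYP-D3(BJ)/def2-SVP in the gas phase is 12.0 kcal/mol higher than counted from the separated molecules. Keep basis-set superposition in mind: with a double-zeta basis, partners that sit close use each other's basis functions, so the complex and the saddle point both come out a few kcal/mol too low relative to the separated molecules.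

A sceptic turns next to the method. Hold the structures fixed and change only the functional and basis set: what becomes of the number? Side by side, the barrier in electronic energy above the separated molecules in the gas phase, always with the saddle point and the minima on both sides as optimised at B3LYP-D3(BJ)/def2-SVP, comes to 7.0 kcal/mol at B3LYP-D3(BJ)/def2-SVP, 16.3 kcal/mol at B3LYP/6-31G(d), 7.8 kcal/mol at PBE0-D3(BJ)/def2-SVP and 15.6 kcal/mol at ωB97M-V/def2-TZVP. Each of these deserves a direct comparison with the level that produced the geometry. One comparison runs like this: set against B3LYP-D3(BJ)/def2-SVP, B3LYP/6-31G(d)//B3LYP-D3(BJ)/def2-SVP raises the barrier, counted from the separated molecules, by 9.3 kcal/mol; both barriers are in electronic energy in the gas phase. The other pairing needs the same check: set against B3LYP-D3(BJ)/def2-SVP, PBE0-D3(BJ)/def2-SVP//B3LYP-D3(BJ)/def2-SVP moves the barrier, counted from the separated molecules, by 0.8 kcal/mol: the two values count as about the same; both barriers are in electronic energy in the gas phase.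

What remains open is the surroundings. Does a continuum around the molecules change the answer, and does the choice of model matter? With the polarizable continuum, the barrier, counted from the separated molecules, rises by 2.3 kcal/mol on the way from the gas phase into a conductor-like polarizable continuum model of acetonitrile, at B3LYP-D3(BJ)/def2-SVP, in electronic energy. The density-based model of that same solvent gives its own answer: the barrier, counted from the separated molecules, moves by 0.7 kcal/mol on the way from the gas phase into the SMD (solvation model based on density) continuum model of acetonitrile, at B3LYP-D3(BJ)/def2-SVP, in electronic energy: the two values count as about the same. In the second solvent, the barrier, counted from the separated molecules, rises by 1.3 kcal/mol on the way from the gas phase into a conductor-like polarizable continuum model of toluene, at B3LYP-D3(BJ)/def2-SVP, in electronic energy. The density-based model again needs its own look: the barrier, counted from the separated molecules, moves by 0.1 kcal/mol on the way from the gas phase into the SMD (solvation model based on density) continuum model of toluene, at B3LYP-D3(BJ)/def2-SVP, in electronic energy: the two values count as about the same.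

Where does the step lead? The product `COC[C@@:9]1(C)[CH2:8][N:1]=[N:3][N:5]1S(C)(=O)=O` holds N5, N3, N1, C8 and C9 in one ring. The path shows a -21.0 kcal/mol reaction energy between the minima at the two ends of the path, in electronic energy at B3LYP-D3(BJ)/def2-SVP in the gas phase. The calculation finds a -25.3 kcal/mol reaction energy between the minima at the two ends of the path, in electronic energy at ωB97M-V/def2-TZVP//B3LYP-D3(BJ)/def2-SVP in the gas phase.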